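Look at this step with me, as it is drawn: `COC(=O)[CH:7]=[N+:5]=[N-:2].CCS[CH:3]=[CH2:8]>>CCS[C@H:3]1[N:2]=[N:5][C@H:7](C(=O)OC)[CH2:8]1`. What catches the eye at once? To the forecaster it was the ester group on C7. The forecaster reasoned that this group would pull electron density toward itself and lower the empty orbital of the diazo unit. That orbital was expected to carry its largest lobe on C7, which is probably a mistake, since in a diazo ester it lies mainly on the nitrogen atoms.

Pause there and read the drawing with care. As drawn, from left to right, this step is a 1,3-dipolar cycloaddition of a diazo compound to an alkene. Partner A is `COC(=O)[CH:7]=[N+:5]=[N-:2]`, which bears N2, N5 and C7, and partner B is `[CH2:8]=[CH:3]SCC`, which bears C3 and C8. On the left, C7 carries one hydrogen and the ester group. The chain C7, N5, N2 is drawn with two double bonds, a positive formal charge on N5 and a negative one on N2. In partner B, C3 bears the ethylthio group and one hydrogen, and C8 is the methylene end of the double bond. What has to change? C7-C8 forms and N2-C3 forms, and these two new bonds close a ring of five atoms: C3, N2, N5, C7 and C8. C7-N5 drops to a single bond, and C8-C3 drops to a single bond. In the drawn product the two nitrogen atoms sit side by side in the ring, joined by a double bond.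

Back to the forecast. The forecaster reasoned that the ethylthio group on C3 would donate into the double bond. The filled orbital of that bond should then have its largest lobe on C8. Which atoms would meet most strongly? The forecaster concluded that C7 and C8 would be the main pair. N2 was expected to approach C3 more loosely. A partial positive charge on C3 should draw help from the lone pair on sulfur. The forecaster expected C7-C8 to be noticeably shorter than N2-C3 at the transition state.

The barrier came next. The forecaster judged that the ester group would press little on the approaching alkene. The forecaster expected the sulfur substituent to bring the barrier down somewhat from that of a plain alkene. The forecaster inferred a figure for the barrier above the weakly bound complex. And how would the transition state look? The forecaster assumed that the forming bonds would still be long there, and it concluded that the transition state would be central.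

Now turn to the calculation. How does the path run? The path runs in one stage. Its saddle point has a single imaginary frequency of 483i cm-1. Of the stretching of the two forming bonds in the imaginary mode, C7-C8 makes up 62%.

Start with the carbon-carbon contact. The optimised structure has a C7-C8 distance of 2.16 Å at the transition state. The forecast of 2.22 Å for C7-C8 turned out 0.06 Å too long, which counts as a hit. For scale, the path closes on a C7-C8 distance of 1.53 Å at the product end of the path.

Then the contact between nitrogen and carbon, where the same structure has an N2-C3 distance of 2.28 Å at the transition state. The forecast of 2.58 Å for N2-C3 turned out 0.30 Å too long. Its counterpart comes to an N2-C3 distance of 1.49 Å at the product end of the path.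

How far have the bonds come? You need a yardstick for that: charges are IAO charges and bond orders are Wiberg bond orders in the IAO basis, at B3LYP-D3(BJ)/def2-SVP. The two forming bonds carry a bond order of 0.39 for C7-C8 at the transition state and a bond order of 0.31 for N2-C3. Around them you read a bond order of 1.22 for C7-N5, a bond order of 1.52 for C8-C3 and a bond order of 2.27 for N5-N2. C7-C8 has made 40% of its change in bond order, and N2-C3 has made 32% of its change in bond order. On average the two forming bonds stand at 36% of their change in bond order. The blind forecast that the transition state would be central does not hold: the transition state is early.

What about the energy? Here is the convention: unless something else is named, barriers are counted from the complex of the two partners and given in electronic energy, in the gas phase, at M06-2X/def2-TZVP//B3LYP-D3(BJ)/def2-SVP. The ring closure comes with a -22.8 kcal/mol reaction energy at M06-2X/def2-TZVP//B3LYP-D3(BJ)/def2-SVP in the gas phase, in electronic energy, between the minima at the two ends of the path. Reaching the saddle point asks something of each partner, and the electronic distortion energy of partner B at B3LYP-D3(BJ)/def2-SVP in the gas phase, 8.0 kcal/mol, is smaller than that of partner A, 24.1 kcal/mol. The 24.1 kcal/mol of electronic energy to distort partner A, the 8.0 kcal/mol of electronic energy to distort partner B and the electronic interaction energy of -16.8 kcal/mol between them add up to the barrier of 15.3 kcal/mol in electronic energy above the separated molecules at B3LYP-D3(BJ)/def2-SVP in the gas phase.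

And the height of the step itself? The calculation gives a 25.8 kcal/mol barrier at M06-2X/def2-TZVP//B3LYP-D3(BJ)/def2-SVP in the gas phase, in electronic energy, above the complex of the two partners. The blind forecast of 16.0 kcal/mol for the barrier in electronic energy above the complex of the two partners at M06-2X/def2-TZVP//B3LYP-D3(BJ)/def2-SVP in the gas phase turned out 9.8 kcal/mol too low.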